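`O=C1CC[N+:4](=[CH2:1])[N-:8]1.C[Si](C)(C)[C:2]#[CH:9]>>C[Si](C)(C)[C:2]1=[CH:9][N:8]2C(=O)CC[N:4]2[CH2:1]1`

`O=C1CC[N+:4](=[CH2:1])[N-:8]1.FC(F)(F)c1ccc([C:2]#[CH:9])cc1>>O=C1CC[N:4]2[CH2:1][C:2](c3ccc(C(F)(F)F)cc3)=[CH:9][N:8]12`

The two reactions drawn here belong to one class: read from left to right, each is a 1,3-dipolar cycloaddition of an azomethine imine to an alkyne.

Both reactions start from the same azomethine imine, a five-membered ring of two adjacent nitrogen atoms, two methylene groups and a carbonyl carbon. N4 carries a formal positive charge and a double bond to the exocyclic methylene carbon C1; N8, bonded to the carbonyl carbon, carries a formal negative charge. The partner in both is a terminal alkyne, with C9 as the end that bears hydrogen and C2 as the substituted end. The bond changes are the same in the trimethylsilyl member and the 4-(trifluoromethyl)phenyl member: C1-C2 forms and N8-C9 forms, C1-N4 drops to a single bond, and C2-C9 goes from a triple to a double bond. The one group that differs stands directly on C2, an atom that gains a bond. In the trimethylsilyl member it is a silicon atom carrying three methyl groups; in the 4-(trifluoromethyl)phenyl member it is a benzene ring bonded to C2 through one ring carbon, with a trifluoromethyl group para to that carbon. Each product is uncharged and holds two five-membered rings that share the nitrogen-nitrogen bond. In the new ring, C1 is a methylene group between N4 and C2, and C2 keeps the varied group on its double bond to C9.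

The barriers are given at B3LYP-D3(BJ)/def2-SVP, in the gas phase, all of them; which barrier is the lower is said only for gaps over 1.0 kcal/mol; both members' barriers are counted from the separated molecules; each structure is optimised at B3LYP-D3(BJ)/def2-SVP, and the harmonic frequencies are computed on it at the same level; for the free energies every molecule counts as an ideal gas at 1 atm and 298.15 K; two freely moving molecules have become one body at the saddle point, which trades translation and rotation for vibration, and the free energy counts this trade where the electronic energy does not.

For the trimethylsilyl member the barrier in electronic energy is 3.6 kcal/mol, for the 4-(trifluoromethyl)phenyl member it is 6.0 kcal/mol; between the two lies a gap of 2.4 kcal/mol, the trimethylsilyl member being the lower.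

The barriers in free energy are 17.7 kcal/mol for the trimethylsilyl member and 19.5 kcal/mol for the 4-(trifluoromethyl)phenyl member; the trimethylsilyl member's is the lower by 1.8 kcal/mol.

Going from electronic energy to free energy, the barrier of the trimethylsilyl member moves by +14.1 kcal/mol, that of the 4-(trifluoromethyl)phenyl member by +13.5 kcal/mol; the gap, the 4-(trifluoromethyl)phenyl member's barrier less the trimethylsilyl member's, goes from +2.4 kcal/mol to +1.8 kcal/mol: a move of 0.6 kcal/mol.

Over 150 counted pairs, made of 171 reactions of this class, the sizes of the moves have these medians: 13.8 kcal/mol for a barrier, 0.6 kcal/mol for a gap; for eight of ten gaps the move is 1.0 kcal/mol or less; taken over the 104 pairs whose gap is called in electronic energy: the same order in free energy in 91, the other order in none, too close to call in 13; the class's count takes in this pair too.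

Where a further pair of the class comes in, the estimate of the gap in free energy is the gap in electronic energy, to within 1.0 kcal/mol in eight cases of ten; a single barrier is another matter: its median move, 13.8 kcal/mol, is at least twice the gap's, 0.6 kcal/mol; these numbers leave aside how near the harmonic treatment comes to the truth.

For this pair the gap's move is 0.6 kcal/mol: within the 1.0 kcal/mol that covers eight cases of ten; the pair's order holds: the trimethylsilyl member has the lower barrier in electronic energy and in free energy.

How often such an estimate holds was counted on some computed cases of the class; for further cases it may hold less often.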